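In `CCO[C:1]1=[CH:8][CH:3]=[CH:6][C@@H:9]1[SiH:5](C)C>>CCO[C@@:1]1([SiH:5](C)C)[CH:8]=[CH:3][CH:6]=[CH:9]1`, the bond Si5-C1 has to form and the bond Si5-C9 has to break. C9-C6 rises to a double bond, C8-C3 rises to a double bond, C1-C8 drops to a single bond and C3-C6 drops to a single bond. The ring of the reactant holds five carbon atoms: C9 carries the silicon and one hydrogen, and C1 carries the ethoxy group. In the product, C1 carries the ethoxy group and the silicon, and C9 carries one hydrogen. C9 and C1 are bonded directly, so the silicon passes to a neighbouring ring atom. As drawn, from left to right, this step is a [1,5]-sigmatropic shift of a silyl group around a cyclopentadiene ring.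

The saddle point and the minima on both sides of it were optimised at B3LYP-D3(BJ)/def2-SVP, and every other level named below is a single point on those structures. How high is the barrier to this passage of silicon from C9 to C1, and how large is the reaction energy? By how much does the barrier differ from one level to the next?

What follows is electronic energy at B3LYP-D3(BJ)/def2-SVP in the gas phase wherever nothing else is named, with each barrier counted from the reactant at its lowest located minimum. The passage of silicon costs a 21.1 kcal/mol barrier in electronic energy above the reactant at its lowest located minimum at B3LYP-D3(BJ)/def2-SVP in the gas phase. Between the two sides of the step lies a 12.2 kcal/mol reaction energy in electronic energy between the separate, relaxed molecules of the two sides at B3LYP-D3(BJ)/def2-SVP in the gas phase.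

The first single point keeps the functional and replaces the basis set, which brings a 20.6 kcal/mol barrier in electronic energy above the reactant at its lowest located minimum at B3LYP-D3(BJ)/def2-TZVP//B3LYP-D3(BJ)/def2-SVP in the gas phase. The two sides of the step are then separated by a 12.0 kcal/mol reaction energy in electronic energy between the separate, relaxed molecules of the two sides at B3LYP-D3(BJ)/def2-TZVP//B3LYP-D3(BJ)/def2-SVP in the gas phase. Going from B3LYP-D3(BJ)/def2-SVP to B3LYP-D3(BJ)/def2-TZVP//B3LYP-D3(BJ)/def2-SVP, in electronic energy in the gas phase, moves the barrier, counted from the reactant at its lowest located minimum, by 0.5 kcal/mol, which counts as about the same.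

A second replacement of the basis set brings a 20.7 kcal/mol barrier in electronic energy above the reactant at its lowest located minimum at B3LYP-D3(BJ)/6-31G(d)//B3LYP-D3(BJ)/def2-SVP in the gas phase. For the two sides, the calculation gives an 11.2 kcal/mol reaction energy in electronic energy between the separate, relaxed molecules of the two sides at B3LYP-D3(BJ)/6-31G(d)//B3LYP-D3(BJ)/def2-SVP in the gas phase. Going from B3LYP-D3(BJ)/def2-SVP to B3LYP-D3(BJ)/6-31G(d)//B3LYP-D3(BJ)/def2-SVP, in electronic energy in the gas phase, moves the barrier, counted from the reactant at its lowest located minimum, by 0.3 kcal/mol, which counts as about the same.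

The next level keeps that basis set and drops the dispersion correction, and the silicon passage then comes out as a 21.7 kcal/mol barrier in electronic energy above the reactant at its lowest located minimum at B3LYP/6-31G(d)//B3LYP-D3(BJ)/def2-SVP in the gas phase. The two sides stand apart by a 12.6 kcal/mol reaction energy in electronic energy between the separate, relaxed molecules of the two sides at B3LYP/6-31G(d)//B3LYP-D3(BJ)/def2-SVP in the gas phase. Going from B3LYP-D3(BJ)/def2-SVP to B3LYP/6-31G(d)//B3LYP-D3(BJ)/def2-SVP, in electronic energy in the gas phase, moves the barrier, counted from the reactant at its lowest located minimum, by 0.7 kcal/mol, which counts as about the same.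

The remaining level differs from the geometry's own in functional and basis set alike, and it brings an 18.9 kcal/mol barrier in electronic energy above the reactant at its lowest located minimum at M06-2X/6-311+G(d,p)//B3LYP-D3(BJ)/def2-SVP in the gas phase. Across the step it gives an 11.4 kcal/mol reaction energy in electronic energy between the separate, relaxed molecules of the two sides at M06-2X/6-311+G(d,p)//B3LYP-D3(BJ)/def2-SVP in the gas phase. Going from B3LYP-D3(BJ)/def2-SVP to M06-2X/6-311+G(d,p)//B3LYP-D3(BJ)/def2-SVP, in electronic energy in the gas phase, lowers the barrier, counted from the reactant at its lowest located minimum, by 2.2 kcal/mol.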